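Picture yourself in the forecaster's seat. What could it see? Only the drawn structures, the list of bonds that change, and the questions asked of it. What could it not see? Any number from the calculation. Here is the reaction as it stood before it: `[H]/N=[C:9]1\[O:4][CH2:5][O:3][CH2:1]1>>[O:4]=[CH2:5].[H]/N=[CH:9]/[CH:1]=[O:3]`.

Read the drawing with me. The reactant `[H]/N=[C:9]1/[CH2:1][O:3][CH2:5][O:4]1` is a ring of five atoms with two oxygens in it, and C9 carries an imine nitrogen outside the ring. H1 sits on C1, the ring neighbour of C9. On the product side you find `[CH2:5]=[O:4]` and `[H]/N=[CH:9]/[CH:1]=[O:3]`. So C1-H1 breaks, O3-C5 breaks, C9-O4 breaks, and C9-H1 forms. C1-O3 rises to a double bond, and C5-O4 rises to a double bond. The reacting atoms form a ring of six at the transition state.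

How did the forecaster reason from that? The forecaster reasoned that many bonds change at once in a medium that would allow hardly any charge separation. It expected the barrier to be set by that. The forecaster pictured H1 between C1 and C9, so it guessed a C9-H1 distance to suit such a place. It thought that O3-C5 would be stretched but still present. The forecaster judged that breaking and forming would stand at about the same stage, so it expected a central transition state.

Now the geometry of the saddle point. The calculation gives lengths of 1.21 Å for C9-H1 and 1.74 Å for C1-H1 and 1.52 Å for O3-C5 and 1.56 Å for C9-O4 at the transition state. Where did the breaking bonds stand in the reactant? There the calculation gives C1-H1 at 1.10 Å in the reactant as the data set optimised it, O3-C5 at 1.39 Å and C9-O4 at 1.36 Å. For the new bond the product side shows C9-H1 at 1.10 Å in the products as the data set optimised them together. The saddle point itself has a single imaginary frequency of 771i cm-1.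

Lengths are one yardstick; you also want to know how much bonding is left. A word on terms: by bond order is meant the Wiberg bond order in the IAO basis, by charge the IAO charge, at B3LYP-D3(BJ)/def2-SVP on the data set's geometries. For the hydrogen, the calculation gives C9-H1 with a bond order of 0.64 at the transition state and C1-H1 with a bond order of 0.20. For the two ring bonds to oxygen it gives O3-C5 with a bond order of 0.77 and C9-O4 with a bond order of 0.66. How far has each bond come? On the hydrogen's two bonds: C9-H1 stands at 69% of its change in bond order, and C1-H1 stands at 78% of its change in bond order. On the two carbon-oxygen bonds: O3-C5 stands at 22% of its change in bond order, and C9-O4 stands at 37% of its change in bond order. Set hydrogen against oxygen and you find that C9-H1 is further along than O3-C5 at the transition state, and that C1-H1 is further along than C9-O4 at the transition state. The breaking carbon-oxygen bonds lag behind the forming bond, against the forecaster's guess that breaking and forming would stand at about the same stage. As an average, the four forming and breaking bonds have made 51% of their change in bond order on average at the transition state.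

How high is the climb? A convention comes before any energy: barriers are counted from the reactant as the data set optimised it; unless something else is named they are given in electronic energy, in the gas phase, at ωB97X-D3/def2-TZVP. The energies at ωB97X-D3/def2-TZVP are those of the data set of Grambow, Pattanaik and Green; the set checked that the motion of the imaginary mode fits the bonds that change and reports no path followed down from the saddle point; bond orders, charges and any energy named at B3LYP-D3(BJ)/def2-SVP are ours, on the data set's geometries. For the forward direction the calculation gives a barrier of 85.0 kcal/mol in electronic energy at ωB97X-D3/def2-TZVP in the gas phase (above the reactant as the data set optimised it). Between the two sides it gives a reaction energy of 31.4 kcal/mol in electronic energy at ωB97X-D3/def2-TZVP in the gas phase (between the two sides as the data set optimised them). For the way back it gives a 53.6 kcal/mol reverse barrier in electronic energy at ωB97X-D3/def2-TZVP in the gas phase (above the products as the data set optimised them together, as one complex).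

Now take the guesses one at a time. On the barrier: the blind forecast of 58.0 kcal/mol for the barrier in electronic energy at ωB97X-D3/def2-TZVP in the gas phase (above the reactant as the data set optimised it) came out 27.0 kcal/mol too low. On the new bond to hydrogen: the blind forecast of 1.38 Å for C9-H1 at the transition state came out 0.17 Å too long. On the ring bond between oxygen and the methylene carbon: the forecast of 2.00 Å for O3-C5 came out 0.48 Å too long. On the position of the saddle point: the blind forecast that the transition state would be central holds: the saddle point is central.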